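`CC(C)C[C@:6]1(C(F)(F)F)[CH2:5][C:9](=O)[O:8]1`

The isobutyl group and the trifluoromethyl group both sit on C6. C6 is also bonded to the methylene C5 and to the oxygen O8. C5 bears two hydrogens and no other group. C9 carries a carbonyl oxygen and links C5 to O8. The reactant holds a four-membered ring. Drawn with its labels, the step is `CC(C)C[C@:6]1(C(F)(F)F)[CH2:5][C:9](=O)[O:8]1>>CC(C)C[C:6](C(F)(F)F)=[CH2:5].O=[C:9]=[O:8]`. The step drawn here, read from left to right, is a loss of carbon dioxide from a beta-lactone ([2+2] cycloreversion to an alkene).

Which bonds have to change? Two bonds break, C5-C9 and C6-O8. C5-C6 rises to a double bond in the alkene, and O8-C9 rises to a double bond in carbon dioxide. C9 and O8 end up in carbon dioxide, along with the carbonyl oxygen. C5 and C6 end up in the alkene, which keeps the isobutyl group and the trifluoromethyl group on C6.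

What would one expect from these structures? The forecaster expected both ring bonds to break through one transition state, on a path of one stage. It reasoned that C6-O8 would be the weaker and more polarizable ring bond and would break ahead of C5-C9. Stretching C6-O8 should build positive character on C6 and negative character on the oxygen. The carboxylate-like fragment could hold that negative charge. The isobutyl group should help the positive charge on C6, and the trifluoromethyl group should work against it. The forecaster judged that breaking C5-C9 ahead of C6-O8 would be worse, with charge on a bare methylene and an acyl carbon.

How high should the barrier be? The forecaster argued that the trifluoromethyl group would make the charge separation more costly. The barrier should therefore stand somewhat above that of a simple alkyl lactone, and the forecaster guessed a figure for it.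

Where on the path should the transition state lie? Formation of the very stable carbon dioxide should leave the overall change downhill. The forecaster concluded that the transition state would be central, with C6-O8 well extended and C5-C9 only beginning to lengthen.

What is there to watch along the path? The two ring bonds are the ones to follow. Each point below gives a place in the stretch where the bonds change, an energy, and a length and a bond order for each ring bond. The level is B3LYP-D3(BJ)/def2-SVP in the gas phase and the energies are given in electronic energy, unless something else is named; a barrier is counted from the minimum at the reactant end of the path. Charges are IAO charges and bond orders are Wiberg bond orders in the IAO basis.

What do the ring bonds look like on the climb? 51% into the stretch of the path in which the bonds change, the electronic energy at B3LYP-D3(BJ)/def2-SVP in the gas phase stands at 38.3 kcal/mol above the minimum at the reactant end of the path; C5-C9 is 1.75 Å long (bond order 0.63), C6-O8 is 2.10 Å long (0.29).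

Where does the transition state lie, and how high? The transition state comes at 56% of the stretch of the path in which the bonds change. This saddle point carries a 39.0 kcal/mol barrier in electronic energy above the minimum at the reactant end of the path at B3LYP-D3(BJ)/def2-SVP in the gas phase. Beside it stands a 44.4 kcal/mol barrier in electronic energy above the minimum at the reactant end of the path at ωB97M-V/def2-TZVP//B3LYP-D3(BJ)/def2-SVP in the gas phase. For the height, the blind forecast of 40.0 kcal/mol for the barrier in electronic energy above the minimum at the reactant end of the path at B3LYP-D3(BJ)/def2-SVP in the gas phase came out 1.0 kcal/mol too high, which counts as a hit. And for the place of the saddle point on the path, the blind forecast that the transition state would be central does not hold: judged by how far the bond changes have come, the transition state is late.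

Do the two ring bonds change together or one after the other? The calculation follows each ring bond on its own. C6-O8 reaches half of its change at 41% of the stretch of the path in which the bonds change; C5-C9 reaches half of its change at 60% of that stretch. The two can also be compared at one geometry. At the transition state, C6-O8 is further along than C5-C9. On the sequence as a whole, the blind forecast that C6-O8 would change before C5-C9 along the path has the numbers leaning its way: they put C6-O8 ahead, though not by enough on every measure for a firm call.

How many stages does the path have? The forecast that the path would run in one stage holds: the path has a single stage.

What is left of the two ring bonds on the far side of the top? 96% into the stretch of the path in which the bonds change, the electronic energy at B3LYP-D3(BJ)/def2-SVP in the gas phase stands at 15.5 kcal/mol above the minimum at the reactant end of the path; C5-C9 is 2.20 Å long (bond order 0.10), C6-O8 is 2.32 Å long (0.02). At 96% of that stretch the path is not yet at its end: the energy there lies 29.1 kcal/mol above the minimum at the product end of the path. The step as drawn has a reaction energy of -13.6 kcal/mol in electronic energy between the minima at the two ends of the path at B3LYP-D3(BJ)/def2-SVP in the gas phase.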